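What is the barrier of the ring closure below, and how does the quoted number depend on its starting point, the level of theory and the medium?

The reaction is `C[C:9](=[O:1])[CH-:5][N+:3]#[C:8]c1ccccc1Cl>>C[c:9]1[o:1][c:8](-c2ccccc2Cl)[n:3][cH:5]1`. A methyl group and O1 sit on the carbonyl carbon C9, and C9 is bonded to C5, the carbon that carries one hydrogen and the formal negative charge. C5 is bonded to N3, which carries the formal positive charge and a triple bond to C8. C8 bears the chlorophenyl ring, with the chlorine on the ring carbon next to the point of attachment. O1 and C8 stand at the two ends of the open chain O1, C9, C5, N3, C8, so joining them closes a ring. The step drawn here, read from left to right, is a ring closure of a C-acyl nitrile ylide to an oxazole. The product `C[c:9]1[cH:5][n:3][c:8](-c2ccccc2Cl)[o:1]1` holds a five-membered ring with oxygen and nitrogen in it, and both formal charges are gone. C8-O1 is the new bond. C9-O1 drops to a single bond, and C5-C9 rises to a double bond. C8-N3, triple on the left, drops to a double bond in the ring on the right. The chlorophenyl ring stays on C8 and the methyl group on C9.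

How high is the saddle point between these two structures? From where is that height counted? What do other levels of theory give on the same geometries, and what does a continuum medium do to the number?

Energies are given in electronic energy at ωB97M-V/def2-TZVP//B3LYP-D3(BJ)/def2-SVP in the gas phase, unless something else is named, and a barrier is counted from the reactant at its lowest located minimum. The ring closure has a barrier in electronic energy above the reactant at its lowest located minimum at ωB97M-V/def2-TZVP//B3LYP-D3(BJ)/def2-SVP in the gas phase that comes to 0.7 kcal/mol. The reactant is one molecule, and the minimum at the reactant end of the path is a starting point of its own. That second zero yields a barrier in electronic energy above the minimum at the reactant end of the path at ωB97M-V/def2-TZVP//B3LYP-D3(BJ)/def2-SVP in the gas phase that comes to 0.7 kcal/mol.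

The next variable is the level of theory, with the geometries left untouched. With the saddle point and the minima on both sides kept as optimised at B3LYP-D3(BJ)/def2-SVP, the barrier in electronic energy above the reactant at its lowest located minimum in the gas phase comes to 1.2 kcal/mol at B3LYP-D3(BJ)/def2-SVP, 1.3 kcal/mol at B3LYP/6-31G(d), 2.0 kcal/mol at M06-2X/6-311+G(d,p) and 0.7 kcal/mol at ωB97M-V/def2-TZVP. How far do two of these stand from the level of the geometries? Going from B3LYP-D3(BJ)/def2-SVP to B3LYP/6-31G(d)//B3LYP-D3(BJ)/def2-SVP, in electronic energy in the gas phase, moves the barrier, counted from the reactant at its lowest located minimum, by 0.1 kcal/mol, which counts as about the same. Going from B3LYP-D3(BJ)/def2-SVP to M06-2X/6-311+G(d,p)//B3LYP-D3(BJ)/def2-SVP, in electronic energy in the gas phase, moves the barrier, counted from the reactant at its lowest located minimum, by 0.8 kcal/mol, which counts as about the same.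

The medium is the last variable, and each of two media comes in two continuum models. Going from the gas phase to a conductor-like polarizable continuum model of acetonitrile at B3LYP-D3(BJ)/def2-SVP, in electronic energy, raises the barrier, counted from the reactant at its lowest located minimum, by 1.5 kcal/mol, and going from the gas phase to the SMD (solvation model based on density) continuum model of acetonitrile at B3LYP-D3(BJ)/def2-SVP, in electronic energy, raises the barrier, counted from the reactant at its lowest located minimum, by 1.4 kcal/mol. The second medium takes the same two models. Going from the gas phase to a conductor-like polarizable continuum model of toluene at B3LYP-D3(BJ)/def2-SVP, in electronic energy, moves the barrier, counted from the reactant at its lowest located minimum, by 0.8 kcal/mol, which counts as about the same, and going from the gas phase to the SMD (solvation model based on density) continuum model of toluene at B3LYP-D3(BJ)/def2-SVP, in electronic energy, moves the barrier, counted from the reactant at its lowest located minimum, by 1.0 kcal/mol, which counts as about the same.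

Where does the step lead? The closure shows a -36.9 kcal/mol reaction energy in electronic energy between the minima at the two ends of the path at B3LYP-D3(BJ)/def2-SVP in the gas phase. The step has a -45.0 kcal/mol reaction energy in electronic energy between the minima at the two ends of the path at ωB97M-V/def2-TZVP//B3LYP-D3(BJ)/def2-SVP in the gas phase.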